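The ring of `C[C:3]1=[CH:5][CH2:1][CH2:7][CH:6]=[C:8]1F` carries a methyl group on C3 and a fluorine on C8, and these two substituted carbons are bonded to each other. The reacting ring atoms are C1, which bears H1, and C7, which bears H7. They are neighbours, and each has one further ring neighbour: C5 beside C1, and C6 beside C7. Neither substituent stands directly on C1 or C7; C3 lies two bonds from C1, and C8 lies two bonds from C7. The other partner, `[CH2:13]=[CH2:11]`, carries no substituent, and its carbons C13 and C11 are equivalent as drawn. Drawn whole, the reaction is `C[C:3]1=[CH:5][CH2:1][CH2:7][CH:6]=[C:8]1F.[CH2:13]=[CH2:11]>>C[c:3]1[cH:5][cH:1][cH:7][cH:6][c:8]1F.[CH3:13][CH3:11]`.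

The step drawn here, read from left to right, is a transfer of two hydrogens from a dihydroarene to an alkene, drawn as one step.

Two bonds form, H1-C13 and H7-C11, and two break, H1-C1 and C7-H7. C13-C11 drops to a single bond, C1-C7 gains double-bond character, and the ring, drawn with its double bonds at C3-C5 and C6-C8, becomes the ring of `Cc1ccccc1F`. How high is the saddle point of this step? Once a height is named, how does it depend on the kind of energy quoted, and on the level of theory?

Energies are given in electronic energy at ωB97M-V/def2-TZVP//B3LYP-D3(BJ)/def2-SVP in the gas phase and a barrier is counted from the separated molecules, unless something else is named. On that footing the step has a 34.7 kcal/mol barrier in electronic energy above the separated molecules at ωB97M-V/def2-TZVP//B3LYP-D3(BJ)/def2-SVP in the gas phase.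

The saddle point and the separated molecules stay the same through the next comparisons; only the quantity quoted for them changes. Zero-point energy is the first term to enter, and the step then has a 32.2 kcal/mol barrier in electronic energy with zero-point energy above the separated molecules at ωB97M-V/def2-TZVP//B3LYP-D3(BJ)/def2-SVP in the gas phase. Enthalpy is the next kind, with a 31.3 kcal/mol barrier in enthalpy above the separated molecules at ωB97M-V/def2-TZVP//B3LYP-D3(BJ)/def2-SVP in the gas phase. The enthalpy of activation is the enthalpy of the saddle point minus that of the separated molecules, so it contains the electronic difference, the zero-point energy and the thermal energy of motion at the chosen temperature.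

Free energy comes next, and the calculation arrives at a 43.1 kcal/mol barrier in free energy (harmonic, 1 atm) above the separated molecules at ωB97M-V/def2-TZVP//B3LYP-D3(BJ)/def2-SVP in the gas phase. The treatment of the low modes is a further choice, and it leaves a 43.4 kcal/mol barrier in free energy (low modes after Grimme, 1 atm) above the separated molecules at ωB97M-V/def2-TZVP//B3LYP-D3(BJ)/def2-SVP in the gas phase. The standard state is another choice. With the harmonic treatment kept, the new state gives a 41.2 kcal/mol barrier in free energy (harmonic, 1 M) above the separated molecules at ωB97M-V/def2-TZVP//B3LYP-D3(BJ)/def2-SVP in the gas phase. The same change, made with the other treatment of the low modes, leaves a 41.5 kcal/mol barrier in free energy (low modes after Grimme, 1 M) above the separated molecules at ωB97M-V/def2-TZVP//B3LYP-D3(BJ)/def2-SVP in the gas phase.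

The level of theory can be varied on unchanged geometries, and here the discussion returns to electronic energy. Side by side, with the saddle point and the minima on both sides kept as optimised at B3LYP-D3(BJ)/def2-SVP, the barrier in electronic energy above the separated molecules in the gas phase comes to 23.5 kcal/mol at B3LYP-D3(BJ)/def2-SVP, 25.3 kcal/mol at B3LYP-D3(BJ)/6-31G(d), 20.0 kcal/mol at PBE0-D3(BJ)/def2-SVP, 31.1 kcal/mol at ωB97X-D/6-311+G(d,p) and 34.7 kcal/mol at ωB97M-V/def2-TZVP. Each of three levels can also be set beside the level of the geometry itself. In one comparison, in electronic energy in the gas phase, the change from B3LYP-D3(BJ)/def2-SVP to B3LYP-D3(BJ)/6-31G(d)//B3LYP-D3(BJ)/def2-SVP raises the barrier, counted from the separated molecules, by 1.8 kcal/mol. In a second, in electronic energy in the gas phase, the change from B3LYP-D3(BJ)/def2-SVP to PBE0-D3(BJ)/def2-SVP//B3LYP-D3(BJ)/def2-SVP lowers the barrier, counted from the separated molecules, by 3.5 kcal/mol. In a third, in electronic energy in the gas phase, the change from B3LYP-D3(BJ)/def2-SVP to ωB97X-D/6-311+G(d,p)//B3LYP-D3(BJ)/def2-SVP raises the barrier, counted from the separated molecules, by 7.6 kcal/mol.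

The step leads to `Cc1ccccc1F`, with the fluorine and the methyl group on neighbouring ring carbons, and to `CC`. The path has a reaction energy that comes to -43.0 kcal/mol in electronic energy between the minima at the two ends of the path at B3LYP-D3(BJ)/def2-SVP in the gas phase. The step has a reaction energy that comes to -40.2 kcal/mol in electronic energy between the minima at the two ends of the path at ωB97M-V/def2-TZVP//B3LYP-D3(BJ)/def2-SVP in the gas phase.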